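Student: In `CC[C:6]#[N+:4][CH2-:8].C[CH:9]=[O:1]>>CC[C:6]1=[N:4][CH2:8][O:1][C@H:9]1C`, how do I get from the two molecules on the left to the ring on the right?

Tutor: What does the pair look like at its transition state, and what does reaching that point cost? Let us start from the drawing. As drawn, from left to right, this step is a 1,3-dipolar cycloaddition of a nitrile ylide to a carbonyl group. Partner A is `[CH2-:8][N+:4]#[C:6]CC`, which bears N4, C6 and C8, and partner B is `C[CH:9]=[O:1]`, which bears O1 and C9. Partner A is a chain of three atoms: N4 in the middle carries the formal plus charge, C8 is a methylene end with the formal minus charge, and C6 bears an ethyl group. Partner B has a methyl group and a hydrogen on C9, which is doubly bonded to O1. The product holds a five-membered ring. Two bonds form, C6-C9 and C8-O1, while N4-C6 drops from a triple to a double bond and C9-O1 drops to a single bond.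

How long are the new bonds at the top of the path? The optimised saddle point shows lengths of 2.11 Å for C6-C9 and 2.48 Å for C8-O1 at the transition state. The ring at the end of the path has C6-C9 at 1.52 Å at the product end of the path and C8-O1 at 1.42 Å.

Now to bond orders and charges: charges are IAO charges and bond orders are Wiberg bond orders in the IAO basis, at B3LYP-D3(BJ)/def2-SVP. How far has each new bond come? C6-C9 stands at 37% of its change in bond order at the transition state, and C8-O1 stands at 16% of its change in bond order. Put as a comparison, at the transition state, C8-O1 is less advanced than C6-C9. Where does that place this point on the path? The transition state is early.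

Which partner gives electrons? Partner A has given up 0.28 e of charge at the transition state, and partner B has taken up 0.28 e of charge at the transition state.

Now for the energies: energies are given in electronic energy at ωB97M-V/def2-TZVP//B3LYP-D3(BJ)/def2-SVP in the gas phase, unless something else is named, and a barrier is counted from the separated molecules. What does it cost to bend each partner into shape? The electronic distortion energy of partner B at B3LYP-D3(BJ)/def2-SVP in the gas phase, 7.5 kcal/mol, is smaller than that of partner A, 9.3 kcal/mol. Against that cost stands an electronic interaction energy of -17.8 kcal/mol between the two distorted partners at the transition state at B3LYP-D3(BJ)/def2-SVP in the gas phase.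

How high is the barrier, then? The calculation arrives at a barrier in electronic energy above the separated molecules at ωB97M-V/def2-TZVP//B3LYP-D3(BJ)/def2-SVP in the gas phase that comes to 0.6 kcal/mol. The complex offers a second reference, with a barrier in electronic energy above the complex of the two partners at ωB97M-V/def2-TZVP//B3LYP-D3(BJ)/def2-SVP in the gas phase that comes to 6.0 kcal/mol.

And where does the step end? It ends with a reaction energy of -63.1 kcal/mol in electronic energy between the separate, relaxed molecules of the two sides at ωB97M-V/def2-TZVP//B3LYP-D3(BJ)/def2-SVP in the gas phase.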